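`CC(C)(C)[C:3]#[N+:1][N-:2]C.Br[C:4]#[CH:9]`

The bonds to be made are C3-C4 and N2-C9, and the labels of the reaction as drawn place them: `CC(C)(C)[C:3]#[N+:1][N-:2]C.Br[C:4]#[CH:9]>>CC(C)(C)[c:3]1[n:1][n:2](C)[cH:9][c:4]1Br`. The step drawn here, read from left to right, is a 1,3-dipolar cycloaddition of a nitrile imine to an alkyne.

What are the two molecules on the left? One is `C[N-:2][N+:1]#[C:3]C(C)(C)C`, whose reacting chain runs C3, N1, N2. C3 carries a tert-butyl group and is triply bonded to N1, which bears a positive formal charge. N2 bears a negative formal charge and a methyl group. The other molecule is `[CH:9]#[C:4]Br`, an alkyne with a triple bond between C4 and C9. C4 carries the bromine atom and C9 carries the hydrogen atom.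

What stands on the right? There is one molecule, the pyrazole `C[n:2]1[cH:9][c:4](Br)[c:3](C(C)(C)C)[n:1]1`, and it has no formal charges. The product holds a five-membered ring. That ring runs from C3 through N1, N2, C9 and C4 back to C3. The tert-butyl group and the bromine atom now stand on neighbouring carbons, and the nitrogen with the methyl group is the neighbour of the carbon with the hydrogen atom.

Which bonds are gone? None is: every pair of atoms joined on the left is still joined on the right. C3-N1 and C4-C9, each drawn triple on the left, are ring bonds on the right.

A reaction energy is the difference between the separate, relaxed molecules of the two sides; the geometries come from B3LYP-D3(BJ)/def2-SVP and stay the same at both levels; electronic energies in the gas phase are used throughout. At M06-2X/def2-TZVP this step's reaction energy is -113.9 kcal/mol; at ωB97M-V/def2-TZVP it is -118.0 kcal/mol: a shift of -4.1 kcal/mol. Among the 384 steps counted for this class, shifts run from -5.1 kcal/mol to -3.1 kcal/mol in eight cases of ten, with a median of -4.0 kcal/mol; this step, one of those counted, lies inside that span. Given a further step of the class, the estimate of the reaction energy at ωB97M-V/def2-TZVP is the value at M06-2X/def2-TZVP less 4.0 kcal/mol, give or take 1.1 kcal/mol, that span's farthest reach from its median; what the margin covers is the shift's spread among the counted steps, not the error of either level. On this step: -113.9 kcal/mol less 4.0 kcal/mol gives -117.9 kcal/mol; the value computed at ωB97M-V/def2-TZVP is -118.0 kcal/mol, a gap of 0.1 kcal/mol, inside the margin.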